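In the reaction as drawn, `C/[N:7]=[C:4](\c1ccc([N+](=O)[O-])cc1)[O:3][C:1](C)=O>>C[N:7]([C:4](c1ccc([N+](=O)[O-])cc1)=[O:3])[C:1](C)=O`, C4 carries a para-nitrophenyl group, the neighbouring N7 carries a methyl group, and the neighbouring O3 carries an acetyl group whose carbonyl carbon is C1. As drawn, from left to right, this step is a Mumm rearrangement.

The step has one molecule on each side, and the two are isomers. The reactant is built around C4, which has three partners as drawn: N7 through a double bond, O3 through a single bond, and a carbon of the aryl ring, which bears the nitro group in the para position. O3 is a bridging oxygen, singly bonded to C4 on one side and to C1 on the other. C1 bears a doubly bonded oxygen and a methyl group. N7 has two partners in the reactant, C4 and its methyl group, and the chain that links it to C1 runs through C4 and O3.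

The product is an imide. N7 has three partners there: its methyl group, C4 and C1, and both of these carbons are carbonyl carbons. C4 keeps the para-nitrophenyl group on one side of the nitrogen, and C1 the methyl group on the other. On the product side, N7-C1 is the new bond, and O3-C1 is gone: C1 passes from O3 to N7. C4-O3 rises to a double bond, which makes O3 the carbonyl oxygen on C4. C4-N7 drops to a single bond.

The energies are electronic, in the gas phase; each reaction energy is taken between the reactant and the product, each at its lowest located minimum; both levels are run on one set of geometries, from B3LYP-D3(BJ)/def2-SVP. This step's reaction energy is -18.0 kcal/mol at B3LYP-D3(BJ)/def2-SVP and -15.2 kcal/mol at ωB97M-V/def2-TZVP; that is a shift of +2.8 kcal/mol. For this class (147 counted steps), the median shift is +2.3 kcal/mol and eight of ten fall between +1.5 kcal/mol and +3.1 kcal/mol; this step, one of those counted, lies inside that span. For a further step in this class, add 2.3 kcal/mol to its reaction energy at B3LYP-D3(BJ)/def2-SVP to estimate the one at ωB97M-V/def2-TZVP, usually to within 0.8 kcal/mol, that span's farthest reach from its median; it is the shift's spread that the margin measures: how near either level comes to the true value is another matter. Applied to this step, the rule turns -18.0 kcal/mol into -15.7 kcal/mol (plus 2.3 kcal/mol), where ωB97M-V/def2-TZVP gives -15.2 kcal/mol; the two values lie 0.5 kcal/mol apart, inside the margin.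

How often such an estimate holds was counted on some computed cases of the class; for further cases it may hold less often.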